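Start with the bonds that have to be made and broken, and read them off the labels in `COC(=O)c1ccc([C@@H:8]2[CH:3]=[CH:9][CH2:7][O:5][S@@:4]2=O)cc1>>COC(=O)c1ccc(/[CH:8]=[CH:3]\[CH:9]=[CH2:7])cc1.O=[S:4]=[O:5]`. As drawn, from left to right, this step is a retro-hetero-Diels-Alder loss of sulfur dioxide from a sultine to a diene.

Which bonds have to break? Two: C8-S4 and C7-O5. Both break in the same step, and the six-membered ring of the one molecule on the left opens into the two molecules on the right.

Which bonds have to be made? Look for a pair of atoms that is joined on the right and apart on the left, and you find none. What is new on the right is the order of bonds that are already there. C3-C9, drawn double in the ring, drops to a single bond. C8-C3 rises to a double bond, and you see it drawn Z. C9-C7 rises to a double bond as well, which makes C7 a methylene end. The four carbons C8, C3, C9 and C7 are now the chain of the diene.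

What sits at the reacting atoms? C8 carries one hydrogen and a benzene ring with a methyl ester para to it, and that ring is the substituent of the diene on the right. On the left, C8 and S4 are both drawn as stereocentres, and on the right neither is one. And S4? It carries a second oxygen, drawn double. O5-S4 rises to a double bond, and you have sulfur dioxide, the second product.

The level is B3LYP-D3(BJ)/def2-SVP in the gas phase, for geometries and harmonic frequencies too; a reaction energy here is the product side's energy less the reactant side's, taken between the separate, relaxed molecules of the two sides; the class is one in which one molecule becomes two; 298.15 K, every species an ideal gas at 1 atm. This step's reaction energy is 14.4 kcal/mol in electronic energy and -1.9 kcal/mol in free energy: a correction of -16.3 kcal/mol. The entropy term alone comes to -14.2 kcal/mol: two molecules move and turn freely where one did, and what was vibration is now free motion; the remaining -2.1 kcal/mol of the correction comes from zero-point energy and thermal enthalpy. Over 8,144 computed steps of every class in which one molecule becomes two (up to 24 non-hydrogen atoms), the corrections centre on a median of -15.1 kcal/mol, with four in five between -17.1 kcal/mol and -13.3 kcal/mol; without a class to go by, the estimate is the electronic reaction energy less 15.1 kcal/mol, give or take 2.0 kcal/mol. That margin comes from the steps counted, most of which lose a small molecule, and does not hold for every class: many steps that split a molecule take off about 18 kcal/mol. Among 326 counted steps of this class the median correction is -16.3 kcal/mol; -17.0 kcal/mol to -15.7 kcal/mol holds four in five; this step lies inside that range. With the class known, take 16.3 kcal/mol off a further step's electronic reaction energy to get the one in free energy, with a margin of 0.7 kcal/mol (how far that range reaches from its median); such a margin covers the correction alone and says nothing of how accurate either reaction energy is. On this step, by the count of molecules alone, 14.4 kcal/mol less 15.1 kcal/mol gives -0.7 kcal/mol, 1.2 kcal/mol from the computed -1.9 kcal/mol: inside the count's margin of 2.0 kcal/mol. The class's rule on this step: 14.4 kcal/mol less 16.3 kcal/mol gives -1.9 kcal/mol, which is the computed value to the tenth; here the class's rule comes nearer. Oxidised sulfur needs a larger basis than def2-SVP. On the same geometries the more reliable ωB97M-V/def2-TZVP gives this step an electronic reaction energy of +8.6 kcal/mol.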